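The forecaster thought first of the two trifluoroacetyl groups. The reaction as drawn is `C[N+:4](=[CH2:2])[N-:6]C(=O)C(F)(F)F.O=C(C(F)(F)F)[CH:7]=[CH2:1]>>C[N:4]1[CH2:2][CH2:1][C@@H:7](C(=O)C(F)(F)F)[N:6]1C(=O)C(F)(F)F`. As drawn, from left to right, this step is a 1,3-dipolar cycloaddition of an azomethine imine to an alkene. Partner A is `[CH2:2]=[N+:4](C)[N-:6]C(=O)C(F)(F)F`, which bears C2, N4 and N6, and partner B is `[CH2:1]=[CH:7]C(=O)C(F)(F)F`, which bears C1 and C7. In partner A, C2 is a methylene carbon double-bonded to N4, N4 carries a methyl group and the formal positive charge, and N6 carries the formal negative charge and one trifluoroacetyl group. In partner B, the other trifluoroacetyl group stands on C7, which is double-bonded to the methylene carbon C1. Two bonds form, C2-C1 and N6-C7, while C2-N4 and C1-C7 each drop to a single bond. The product is a five-membered ring with its two nitrogens side by side.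

Which new bond should run ahead? The forecaster reasoned that the group on C7 pulled density away from that carbon. It reasoned that this left C1 as the natural site for nucleophilic attack. The forecaster mistakenly judged C2 to be the more nucleophilic end of partner A, though in an azomethine imine that end is the terminal nitrogen, N6. It thought the negative charge on N6 was heavily spread into the group attached to that nitrogen. The forecaster expected C2-C1 to be well advanced and the shorter contact at the transition state. It expected N6-C7 to be considerably longer, joining a deactivated nitrogen to an internal carbon.

How high should the barrier be? The forecaster argued that the group on N6 lowered the filled orbital of the dipole. It expected a moderate orbital gap to the alkene. It also expected a bimolecular step to pay in free energy for lost translational and rotational freedom. The forecaster concluded that these costs would both count toward the barrier.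

And where on the path should the transition state stand? The forecaster reasoned from one bond well formed and the other barely started. It concluded that the transition state would be central, roughly midway between reactants and product.

The calculation locates an endo transition state, in which the carbonyl group on C7 is s-cis to the C1-C7 double bond, with a single imaginary frequency of 295i cm-1. The optimised structure has C2-C1 measuring 2.19 Å at the transition state. The forecast of 2.15 Å for C2-C1 was 0.04 Å too short, which counts as a hit. The other new contact comes out with N6-C7 measuring 2.39 Å. The forecast of 2.45 Å for N6-C7 was 0.06 Å too long, which counts as a hit. For comparison, the finished ring has C2-C1 measuring 1.55 Å at the product end of the path and N6-C7 measuring 1.47 Å.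

How far have the bonds come by this point? The bond orders are of Wiberg's kind, in the IAO basis and the charges are IAO charges, at B3LYP-D3(BJ)/def2-SVP. The forming pair stands at C2-C1 with a bond order of 0.37 at the transition state and N6-C7 with a bond order of 0.18. The two bonds drawn double in the reactants stand at C2-N4 with a bond order of 1.40 and C1-C7 with a bond order of 1.54. C2-C1 has made 36% of its change in bond order, and N6-C7 has made 18% of its change in bond order. The two forming bonds have made 27% of their change in bond order on average. The blind forecast that the transition state would be central does not hold: this is an early transition state. Along the path the bonds change in one stage.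

That leaves the energy. What follows is free energy (harmonic, 1 M) at ωB97M-V/def2-TZVP on geometries from B3LYP-D3(BJ)/def2-SVP in the gas phase, with each barrier counted from the separated molecules, wherever nothing else is named. Across the whole step the calculation gives a -27.4 kcal/mol reaction energy in free energy (harmonic, 1 M) between the separate, relaxed molecules of the two sides at ωB97M-V/def2-TZVP//B3LYP-D3(BJ)/def2-SVP in the gas phase. The cost of reaching the transition state comes apart into the partners and their contact: the 21.8 kcal/mol of electronic energy to distort partner A, the 5.3 kcal/mol of electronic energy to distort partner B and the electronic interaction energy of -24.8 kcal/mol between them add up to the barrier of 2.3 kcal/mol in electronic energy above the separated molecules at B3LYP-D3(BJ)/def2-SVP in the gas phase. The electronic distortion energy of partner A at B3LYP-D3(BJ)/def2-SVP in the gas phase, 21.8 kcal/mol, is larger than that of partner B, 5.3 kcal/mol. In free energy the step carries a 23.7 kcal/mol barrier in free energy (harmonic, 1 M) above the separated molecules at ωB97M-V/def2-TZVP//B3LYP-D3(BJ)/def2-SVP in the gas phase. The blind forecast of 22.0 kcal/mol for the barrier in free energy (harmonic, 1 M) above the separated molecules at ωB97M-V/def2-TZVP//B3LYP-D3(BJ)/def2-SVP in the gas phase was 1.7 kcal/mol too low, which counts as a hit.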